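Let us start with what the drawing shows. The diene `COC(=O)[C:1]1=[CH:7]C[CH:8]=[CH:2]1` is a five-membered carbon ring with a methyl ester group on C1, and a ring methylene group links C7 and C8, the two ends of the diene. The partner `FC(F)(F)[CH:5]=[O:4]` is an aldehyde whose carbonyl carbon C5 bears a trifluoromethyl group and one hydrogen, with O4 as the carbonyl oxygen.

Now we connect the ends. C8-C5 forms and C7-O4 forms, which gives the bicyclic ether `COC(=O)[C:1]1=[CH:2][C@H:8]2C[C@@H:7]1[O:4][C@@H:5]2C(F)(F)F`. C8-C2 drops to a single bond, C1-C7 drops to a single bond, C5-O4 drops to a single bond, and C2-C1 rises to a double bond. The ester group stays on C1, next to the carbon that takes the oxygen; the trifluoromethyl group stays on C5, next to C8. At the saddle point the reacting atoms form a ring of six atoms, and the located approach is the exo one.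

How high is this saddle point, and how much does that number depend on the level we name with it? Before any energy goes on the board, our convention: energies are given in electronic energy at B3LYP-D3(BJ)/def2-SVP in the gas phase, unless something else is named, and a barrier is counted from the separated molecules. The optimised structures give us an 8.2 kcal/mol barrier in electronic energy above the separated molecules at B3LYP-D3(BJ)/def2-SVP in the gas phase. For the product side we write a -19.2 kcal/mol reaction energy in electronic energy between the separate, relaxed molecules of the two sides at B3LYP-D3(BJ)/def2-SVP in the gas phase.

What does the dispersion term contribute here? We take it away, keep the structures, and find a 15.2 kcal/mol barrier in electronic energy above the separated molecules at B3LYP/def2-SVP//B3LYP-D3(BJ)/def2-SVP in the gas phase. Put as a difference, at B3LYP-D3(BJ)/def2-SVP, in electronic energy, the D3(BJ) dispersion term lowers the barrier, counted from the separated molecules, by 7.0 kcal/mol.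

Next we keep the basis set and change the functional. Single points then yield a 5.4 kcal/mol barrier in electronic energy above the separated molecules at PBE0-D3(BJ)/def2-SVP//B3LYP-D3(BJ)/def2-SVP in the gas phase. Against our starting level, going from B3LYP-D3(BJ)/def2-SVP to PBE0-D3(BJ)/def2-SVP//B3LYP-D3(BJ)/def2-SVP, in electronic energy in the gas phase, lowers the barrier, counted from the separated molecules, by 2.8 kcal/mol. The reaction energy beside it is a -27.8 kcal/mol reaction energy in electronic energy between the separate, relaxed molecules of the two sides at PBE0-D3(BJ)/def2-SVP//B3LYP-D3(BJ)/def2-SVP in the gas phase.

What about the range-separated functional, with two basis sets? With the same basis set as before, going from B3LYP-D3(BJ)/def2-SVP to ωB97X-D/def2-SVP//B3LYP-D3(BJ)/def2-SVP, in electronic energy in the gas phase, raises the barrier, counted from the separated molecules, by 2.7 kcal/mol. With the other basis set, going from B3LYP-D3(BJ)/def2-SVP to ωB97X-D/6-311+G(d,p)//B3LYP-D3(BJ)/def2-SVP, in electronic energy in the gas phase, raises the barrier, counted from the separated molecules, by 5.0 kcal/mol.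

One level is left on our board, and it brings us a 13.4 kcal/mol barrier in electronic energy above the separated molecules at M06-2X/def2-TZVP//B3LYP-D3(BJ)/def2-SVP in the gas phase.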